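What happens to this cycloaddition when the methyl group on the alkene is replaced by a dimethoxymethyl group?

Good question, so let us take it slowly and begin with the drawing. The reaction is `[CH2:9]=[NH+:1][CH2-:5].C[CH:8]=[CH2:6]>>C[C@H:8]1[CH2:5][NH:1][CH2:9][CH2:6]1`. The dipole `[CH2:9]=[NH+:1][CH2-:5]` has N1 in the middle, with C9 and C5 at its ends, each a bare methylene carbon. The alkene has a methylene end at C6, and its other end, C8, bears the methyl group. In the second member the alkene is `[CH2:6]=[CH:8]C(OC)OC`, with the dimethoxymethyl group in that same place. Its central carbon is bonded to C8 and carries the two oxygens. The change therefore sits directly on an atom that gains a bond. C9-C6 and C5-C8 form, C6-C8 and N1-C9 each drop to a single bond, and N1, C5, C8, C6 and C9 end up in a ring of five atoms.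

Before any number, ask what one would expect. The forecaster reasoned that the dipole would act as a nucleophile. The forecaster expected the methyl group to push density into the alkene. The forecaster thought the two oxygens would pull density out of it and make C8 a better acceptor for C5. It expected an oxygen lone pair near the hydrogen on N1 to add electrostatic stabilization. The forecaster concluded that the dimethoxymethyl member should have the lower barrier, and it guessed a size for the gap.

The setting, unless another is named: electronic energy, ωB97M-V/def2-TZVP//B3LYP-D3(BJ)/def2-SVP, the gas phase, with a barrier measured from the separated molecules. The blind forecast that the dimethoxymethyl member would have the lower barrier holds: the barrier in electronic energy above the separated molecules at ωB97M-V/def2-TZVP//B3LYP-D3(BJ)/def2-SVP in the gas phase for the methyl member, 1.5 kcal/mol, is higher than that for the dimethoxymethyl member, -2.2 kcal/mol. For the size of the gap, the blind forecast of 2.0 kcal/mol for the gap by which the dimethoxymethyl member would lie below the other, both barriers taken in electronic energy above the separated molecules at ωB97M-V/def2-TZVP//B3LYP-D3(BJ)/def2-SVP in the gas phase, came out 1.7 kcal/mol too small, which counts as a hit. The barrier in electronic energy above the separated molecules at ωB97M-V/def2-TZVP//B3LYP-D3(BJ)/def2-SVP in the gas phase of the dimethoxymethyl member lies 3.7 kcal/mol below that of the methyl member.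

Now look inside each transition state. The bond orders are of Wiberg's kind, in the IAO basis, at B3LYP-D3(BJ)/def2-SVP. The group sits on C8. The bond to ask about next is C5-C8, where that carbon meets one end of the dipole. C5-C8 at the transition state of the methyl member, 2.50 Å, is shorter than that bond at the transition state of the dimethoxymethyl member, 2.55 Å. The other new bond is C9-C6, at the methylene end of the alkene. C9-C6 at the transition state of the dimethoxymethyl member, 2.56 Å, is longer than that bond at the transition state of the methyl member, 2.47 Å.

How far each bond has come is the next thing to check. C9-C6 and C5-C8 are about equally far along at the transition state of the methyl member, and at the transition state of the dimethoxymethyl member, C9-C6 and C5-C8 are about equally far along. The two members are about the same in the share of its change in bond order that C9-C6 has made and the share of its change in bond order that C5-C8 has made, all at the transition state. As for the place of the saddle point on the path, the transition state is early in both members.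

The path ends at the two rings, `C[C@@H]1CCNC1` and `COC(OC)[C@H]1CCNC1`. The reaction energy in electronic energy between the separate, relaxed molecules of the two sides at ωB97M-V/def2-TZVP//B3LYP-D3(BJ)/def2-SVP in the gas phase for the methyl member, -72.0 kcal/mol, is higher than that for the dimethoxymethyl member, -76.1 kcal/mol.

Does the C9-C6 distance at the transition state go along with the barrier here?

In this pair the lower barrier in electronic energy above the separated molecules at ωB97M-V/def2-TZVP//B3LYP-D3(BJ)/def2-SVP in the gas phase goes with the longer C9-C6 distance at the transition state.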